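What is drawn? The reactant `COC(OC)[C@@:8]1(C)[CH2:6][C:3](=O)[O:1]1` is a four-membered lactone. C8 carries a methyl group and a dimethoxymethyl group, C6 is a methylene, and C3 carries the carbonyl oxygen.

Which bonds change? C6-C8 and O1-C3 break, so the ring falls into two pieces. C8-O1 rises to a double bond in the ketone, and C6-C3 rises to a double bond in the ketene.

What might one foresee from these structures? One would expect the fragmentation to be clearly uphill. The forecaster reasoned that the two fragments would not be low in energy. It reasoned that the ketone at C8 would be an ordinary one, and that its new pi bond would only partly repay the two lost sigma bonds. The forecaster judged that the barrier should stand somewhat above the reaction energy. It reasoned that forming the ketene should demand reorganization at the transition state.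

What convention do the energies follow? Here, barriers are counted from the reactant at its lowest located minimum; unless something else is named they are given in electronic energy, in the gas phase, at ωB97M-V/def2-TZVP//B3LYP-D3(BJ)/def2-SVP.

What does the fragmentation cost overall? The calculation finds a reaction energy of 32.9 kcal/mol in electronic energy between the separate, relaxed molecules of the two sides at ωB97M-V/def2-TZVP//B3LYP-D3(BJ)/def2-SVP in the gas phase. The blind forecast of 21.0 kcal/mol for the reaction energy in electronic energy between the separate, relaxed molecules of the two sides at ωB97M-V/def2-TZVP//B3LYP-D3(BJ)/def2-SVP in the gas phase lies 11.9 kcal/mol under the calculated value.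

How high is the saddle point? The computed climb is a 57.7 kcal/mol barrier in electronic energy above the reactant at its lowest located minimum at ωB97M-V/def2-TZVP//B3LYP-D3(BJ)/def2-SVP in the gas phase. The blind forecast of 48.0 kcal/mol for the barrier in electronic energy above the reactant at its lowest located minimum at ωB97M-V/def2-TZVP//B3LYP-D3(BJ)/def2-SVP in the gas phase lies 9.7 kcal/mol under the calculated value.

What happens to that figure in other kinds of energy? Zero-point energy comes first, and with it the calculation arrives at a 54.7 kcal/mol barrier in electronic energy with zero-point energy above the reactant at its lowest located minimum at ωB97M-V/def2-TZVP//B3LYP-D3(BJ)/def2-SVP in the gas phase.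

The enthalpy of activation is the heat content of the saddle point minus that of the reactant, with zero-point and thermal energy included on both sides. Here it appears as a 55.3 kcal/mol barrier in enthalpy above the reactant at its lowest located minimum at ωB97M-V/def2-TZVP//B3LYP-D3(BJ)/def2-SVP in the gas phase.

The harmonic treatment brings a 53.9 kcal/mol barrier in free energy (harmonic, 1 atm) above the reactant at its lowest located minimum at ωB97M-V/def2-TZVP//B3LYP-D3(BJ)/def2-SVP in the gas phase. At the other standard state, the same treatment brings a 53.9 kcal/mol barrier in free energy (harmonic, 1 M) above the reactant at its lowest located minimum at ωB97M-V/def2-TZVP//B3LYP-D3(BJ)/def2-SVP in the gas phase.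

Treating the low modes after Grimme yields a 54.0 kcal/mol barrier in free energy (low modes after Grimme, 1 atm) above the reactant at its lowest located minimum at ωB97M-V/def2-TZVP//B3LYP-D3(BJ)/def2-SVP in the gas phase. With the standard state changed, this treatment yields a 54.0 kcal/mol barrier in free energy (low modes after Grimme, 1 M) above the reactant at its lowest located minimum at ωB97M-V/def2-TZVP//B3LYP-D3(BJ)/def2-SVP in the gas phase.

Where else can the count start? The path has a minimum of its own at its reactant end. Counted from there, the climb is a 56.6 kcal/mol barrier in electronic energy above the minimum at the reactant end of the path at ωB97M-V/def2-TZVP//B3LYP-D3(BJ)/def2-SVP in the gas phase.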